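Bonds to make and break in `O=[C:5]1[C@H:11]2[CH:3]=[C:10](c3ccccc3)[C@@H:8]([O:7]1)[C:4](CO)=[CH:9]2>>O=[C:5]=[O:7].OC[c:4]1[cH:8][c:10](-c2ccccc2)[cH:3][cH:11][cH:9]1`: C11-C5 and C8-O7 break, and no pair of atoms that stands apart on the left is joined on the right. The step drawn here, read from left to right, is a retro-Diels-Alder loss of carbon dioxide from the bicyclic adduct of a 2-pyrone and an alkyne.

Notes on the left side. The reactant, `O=[C:5]1[C@H:11]2[CH:3]=[C:10](c3ccccc3)[C@@H:8]([O:7]1)[C:4](CO)=[CH:9]2`, is a single molecule with two bridgeheads, C11 and C8, each carrying one hydrogen. Three bridges run between them. One is C3 and C10, joined by a double bond, with C3 on C11 and C10 on C8. Another is C9 and C4, also joined by a double bond, with C9 on C11 and C4 on C8. The remaining bridge is the cyclic ester: C5 sits on C11, O7 sits on C8, and C5 also carries the carbonyl oxygen. C10 bears a phenyl group and C4 a hydroxymethyl group, while C3 and C9 each carry one hydrogen.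

Right side, two molecules. One is carbon dioxide, `O=[C:5]=[O:7]`, made of C5, O7 and the carbonyl oxygen. Here C5-O7 rises to a double bond. The other is `OC[c:4]1[cH:9][cH:11][cH:3][c:10](-c2ccccc2)[cH:8]1`, in which the two bridgeheads and the four alkene carbons make up a benzene ring. C11-C3, C11-C9, C10-C8 and C8-C4 gain double-bond character in that ring. C3-C10 and C9-C4, drawn double on the left, are ring bonds of the benzene ring on the right. C8 stands between C4 and C10, so the hydroxymethyl and phenyl groups are meta to each other.

Both levels are run on one set of geometries, from B3LYP-D3(BJ)/def2-SVP; each reaction energy is taken between the separate, relaxed molecules of the two sides; electronic energies in the gas phase are used throughout. This step's reaction energy reads -44.7 kcal/mol at B3LYP-D3(BJ)/def2-SVP and -41.3 kcal/mol at ωB97M-V/def2-TZVP; that is a shift of +3.4 kcal/mol. In this class, with 367 steps counted, the median shift is +3.6 kcal/mol and eight of ten fall between +3.0 kcal/mol and +4.4 kcal/mol; this step, one of those counted, lies inside that span. With a further step of this class in hand, add 3.6 kcal/mol to its reaction energy at B3LYP-D3(BJ)/def2-SVP to estimate the one at ωB97M-V/def2-TZVP; the margin is 0.8 kcal/mol, as far as that span reaches from the median; it is the shift's spread that the margin measures: how near either level comes to the true value is another matter. Worked on this step, -44.7 kcal/mol plus 3.6 kcal/mol makes -41.1 kcal/mol; at ωB97M-V/def2-TZVP the calculation gives -41.3 kcal/mol; 0.2 kcal/mol apart, inside the margin.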